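Here is the reaction on the board today: `C[Si](C)(C)/[CH:1]=[CH:7]/[CH2:9][O:6][C:8](C)=[CH2:5]>>C[Si](C)(C)[C@@H:1]([CH2:5][C:8](C)=[O:6])[CH:7]=[CH2:9]`. What sits on C1? A trimethylsilyl group and one hydrogen, and a double bond joins C1 to C7. C7 carries one hydrogen and is joined to C9, a methylene carbon that carries O6. As drawn, the trimethylsilyl group and C9 stand trans across that double bond. O6 is also bonded to C8, which bears a methyl group and a double bond to C5, a methylene end. So O6 links an allyl unit to an alkene unit, and you can call the reactant an allyl vinyl ether. Count along the chain from C1 to C5 and you pass C7, C9, O6 and C8: six atoms, with a double bond at each end.

What do you find in the product? C1 now carries four different groups: the hydrogen, the trimethylsilyl group, the methylene carbon C5, and C7 as part of a vinyl group. C1 is therefore a stereocentre as drawn. C8 is now a ketone carbon, bearing its methyl group and C5. Which bonds must form and break? C5-C1 forms and O6-C9 breaks. The reactant has two double bonds and the product has two, in other places. Neither drawn molecule has a ring. In the calculation the reacting atoms form a ring of six atoms at the saddle point, and its shape is a boat. How high is the climb to that boat?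

Each number in a solvent rests on single points at the gas-phase geometries, in electronic energy at B3LYP-D3(BJ)/def2-SVP, and is set against the gas phase; the barrier is counted from the minimum at the reactant end of the path; up to 0.5 kcal/mol counts as about the same. For this rearrangement the calculation finds a barrier of 28.3 kcal/mol in the gas phase. C1 keeps its trimethylsilyl group through the step. In the conductor-like model acetonitrile lowers the barrier by 1.6 kcal/mol and toluene lowers it by 0.9 kcal/mol. C8 keeps its methyl group in the same way. In SMD acetonitrile lowers the barrier by 1.1 kcal/mol and toluene lowers it by 0.5 kcal/mol: the second counts as about the same as in the gas phase. O6 ends up bonded to C8 alone, as a carbonyl oxygen. For each solvent the two continuum models, the conductor-like one and SMD, give barriers within 0.5 kcal/mol of each other. Charges are IAO charges. The labelled atoms are the chain as drawn from C1 through C7, C9, O6 and C8 to C5: C5-C1 forms, O6-C9 breaks, C8-O6 rises to a double bond, C9-C7 rises to a double bond, C5-C8 drops to a single bond, and C7-C1 drops to a single bond. At the transition state the labelled atoms bear 0.16 e more charge, signs aside, than at the reactant end of the path. In every 100 steps computed alike whose labelled atoms bear over 0.10 e more charge, signs aside, at the transition state, acetonitrile in the conductor-like model lowers the barrier in 64, raises it in 15 and leaves it about the same in 21: this step belongs to the 64 with the lower barrier; in SMD acetonitrile lowers this step's barrier.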